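`[CH2:7]=[N+:4]=[N-:6].COB(OC)/[CH:2]=[CH:9]/C`

How far along its path does the saddle point of this step lie, and where does that stand among steps of its kind?

Let us begin with the ring of atoms in which the bonds change: at the saddle point the reacting atoms C7, N4, N6, C9 and C2 form a ring of five atoms, and the reaction as drawn shows where each of them comes from: `[CH2:7]=[N+:4]=[N-:6].COB(OC)/[CH:2]=[CH:9]/C>>COB(OC)[C@@H:2]1[CH2:7][N:4]=[N:6][C@H:9]1C`.

The step drawn here, read from left to right, is a 1,3-dipolar cycloaddition of a diazo compound to an alkene.

Take the two molecules in turn. The diazo compound, `[CH2:7]=[N+:4]=[N-:6]`, is a chain of three heavy atoms. C7 carries two hydrogens and is doubly bonded to N4, which bears a formal positive charge. N4 is doubly bonded to the end nitrogen N6, which bears a formal negative charge. The alkene, `C/[CH:9]=[CH:2]/B(OC)OC`, has its double bond between C2 and C9, and each of these two carbons carries one hydrogen. C2 also carries a boron atom, and that boron holds two methoxy groups, which places two oxygen atoms right next to the boron. C9 also carries a methyl group.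

Now the changes, read from left to right. Two bonds form. C7-C2 forms, joining the methylene end of the diazo compound to the boron-bearing carbon. N6-C9 forms, joining the end nitrogen to the methyl-bearing carbon. C7-N4 drops to a single bond, and C2-C9 drops to a single bond. N4-N6 is drawn as a double bond on both sides of the arrow. No bond breaks as drawn: the atoms joined on the left stay joined on the right.

The product, `COB(OC)[C@@H:2]1[CH2:7][N:4]=[N:6][C@H:9]1C`, is a ring closed through C2, C7, N4, N6 and C9. In it C7 is a methylene group standing between C2 and N4. The boron with its two methoxy groups stays on C2, the methyl group stays on C9, and these two carbons remain neighbours. N4 and N6 carry no substituent, and the two formal charges of the diazo compound are gone from the drawing.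

At B3LYP-D3(BJ)/def2-SVP in the gas phase: electronic energies, counted from the complex of the two partners; a bond's progress is the share made of its change in Wiberg bond order between the path's two ends. 16.7 kcal/mol up to the saddle point, -26.9 kcal/mol from end to end of the path. At the saddle point C7-C2 measures 2.29 Å (bond order 0.33) and N6-C9 measures 2.17 Å (bond order 0.35). At the saddle point the two forming bonds have come 34% of their way on the mean; its class, 657 steps computed alike, has a median of 34%, with eight of ten from 27% to 39%: this step lies inside that span. These steps split at their median reaction energy, -23.3 kcal/mol: the more downhill half has its saddle points at a median of 32%, the other half at 37%: in this class the bonds have come less far at the saddle points of the more downhill steps; this step is of the more downhill half. The 87 classes computed alike, cut in three by their median reaction energies: in the most downhill third (-107.9 kcal/mol to -31.5 kcal/mol) the classes' saddle points lie at a median of 27%, in the middle third at 39%, in the third at the uphill end (-9.5 kcal/mol to +39.7 kcal/mol) at 51%; this step's class, at -23.3 kcal/mol, is of the middle third; for related steps textbooks know this direction, the more downhill the earlier the saddle point, as the Hammond postulate. Eight of ten or more of the steps of this step's class keep within 7 points of its median; allow for as much on a next step of the class; less far the more downhill that next step is. At the more reliable ωB97M-V/def2-TZVP the median reaction energy for this step's class would be about -31 kcal/mol in place of -23.3 kcal/mol.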